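The forecaster's first thought on seeing the structures was that one motion would take the six-membered ring of `CC(=O)c1ccc([C:5]2=[CH:7][CH2:2][C:8](=O)[O:1][CH2:6]2)cc1` apart and set carbon dioxide free. What can be read off before any energy is asked for? The ring runs C5, C7, C2, C8, O1, C6 and back to C5. C5 carries the aryl group with the acetyl group in para position, C8 carries the carbonyl oxygen, and C5-C7 is the one double bond of the ring as drawn. Two bonds break, C2-C8 and C6-O1. In the drawn products C2-C7 and C5-C6 are the double bonds of the diene `[CH2:2]=[CH:7][C:5](=[CH2:6])c1ccc(C(C)=O)cc1`, C5-C7 is the single bond between them, and O1-C8 is a double bond of carbon dioxide.

As drawn, from left to right, this step is a retro-hetero-Diels-Alder loss of carbon dioxide from a 3,6-dihydro-2-pyranone to a diene.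

What would such a step cost? The forecaster reasoned that losing a small, very stable molecule from the ring should be costly in electronic energy. It expected the aryl group on C5 to lower the barrier slightly, since the new conjugation should be partly developed in the transition state. The forecaster concluded with a figure for the barrier.

Which ring bond should give way more readily? The forecaster argued that C6-O1 would be the weaker bond, with the lone pairs on O1 assisting its cleavage. It expected C2-C8 to break more reluctantly and C6-O1 to stretch further, and it guessed a length for each at the transition state. Both bonds should be beyond bonding distance yet short of separation. And where on the path should the transition state sit? The forecaster expected a central transition state, from bonds stretched in this way and a reaction close to thermoneutral in electronic energy.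

Each of these needs a computed answer. The level is ωB97M-V/def2-TZVP//B3LYP-D3(BJ)/def2-SVP in the gas phase and the energies are given in electronic energy, unless something else is named; a barrier is counted from the reactant at its lowest located minimum. How high, then, is the climb? The calculation gives a barrier in electronic energy above the reactant at its lowest located minimum at ωB97M-V/def2-TZVP//B3LYP-D3(BJ)/def2-SVP in the gas phase that comes to 46.0 kcal/mol. The blind forecast of 34.0 kcal/mol for the barrier in electronic energy above the reactant at its lowest located minimum at ωB97M-V/def2-TZVP//B3LYP-D3(BJ)/def2-SVP in the gas phase was 12.0 kcal/mol too low. How do the two sides of the step compare? The computed step comes with a reaction energy of 1.9 kcal/mol in electronic energy between the separate, relaxed molecules of the two sides at ωB97M-V/def2-TZVP//B3LYP-D3(BJ)/def2-SVP in the gas phase.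

What length does each ring bond reach at the saddle point? For the carbon-carbon bond the path opens with C2-C8 measuring 1.52 Å at the reactant end of the path and reaches C2-C8 measuring 1.81 Å at the transition state. The forecast of 2.05 Å for C2-C8 was 0.24 Å too long. On the oxygen side the optimised structures have C6-O1 measuring 1.43 Å at the reactant end of the path and then C6-O1 measuring 2.14 Å at the transition state. The forecast of 2.20 Å for C6-O1 was 0.06 Å too long, which counts as a hit.

A second measure comes in here: bond orders are Wiberg bond orders in the IAO basis and charges are IAO charges, at B3LYP-D3(BJ)/def2-SVP. What is left of the ring bonds at the saddle point? The calculation finds a bond order of 0.57 for C2-C8 at the transition state and a bond order of 0.30 for C6-O1. And what of the bonds that the products draw as double? The computed structure has a bond order of 1.34 for C2-C7 at the transition state, a bond order of 1.45 for C5-C6 and a bond order of 1.52 for O1-C8. The ring double bond stands at a bond order of 1.36 for C7-C5.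

What do the atoms of the leaving carbon dioxide carry? The computed charges begin with O1 with a charge of -0.33 e at the reactant end of the path and C8 with a charge of 0.52 e. Next come O1 with a charge of -0.42 e at the transition state and C8 with a charge of 0.54 e.

How far has each breaking bond come, then? C2-C8 has covered 40% of the way to its product bond order, and C6-O1 has covered 68% of the way to its product bond order. The two breaking bonds have made 54% of their change in bond order on average. The blind forecast that the transition state would be central holds: this is a central transition state.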